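At the reactant end of the path, before any bond has started to change, stands an allylic selenoxide, and the step takes it to its product: `CC(C)[C:2](=[CH2:3])[CH2:9][Se@@:6](C)=[O:7]>>CC(C)[C:2]([CH2:3][O:7][Se:6]C)=[CH2:9]`.

As drawn, from left to right, this step is a [2,3]-sigmatropic rearrangement of an allylic sulfoxide or selenoxide (the Mislow-Evans type).

What does the reactant hold? A three-carbon unit runs from C3 through C2 to C9. C3 is a methylene end, drawn with a double bond to C2. C9 is a methylene group, drawn with a single bond to C2 and a bond to the selenium atom, Se6. Se6 bears a methyl group and O7, and the drawing gives it a double bond to that oxygen and a defined configuration at selenium.

Which groups sit at the reacting atoms? The atoms in play are C3, C2, C9, Se6 and O7. C2 carries the one carbon substituent of the three-carbon unit, an isopropyl group, bonded through its central carbon. C3 and C9 each carry two hydrogens. The methyl group is the one carbon substituent on Se6 besides C9. O7 is terminal, bonded to selenium alone.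

What does the product hold? It is `CC(C)[C:2]([CH2:3][O:7][Se:6]C)=[CH2:9]`. A chain now runs from C3 through O7 to Se6, and the methyl group is still on Se6. Selenium has two bonds here, and the drawing marks no configuration at it. C2 still bears the isopropyl group, and C9 is now the methylene end, joined to C2 by the double bond.

Which bonds change between these two structures? One bond forms and one breaks: C3-O7 forms, and C9-Se6 breaks. Three further bonds change their order. C2-C9 rises to a double bond, C3-C2 drops to a single bond, and Se6-O7 drops to a single bond.

What shape do the reacting atoms take at the saddle point? They form a ring of five atoms, which runs from C3 through C2, C9 and Se6 to O7 and back to C3.

How far have the bonds come at that saddle point, and where does this step stand among its like?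

At B3LYP-D3(BJ)/def2-SVP in the gas phase: electronic energies, counted from the minimum at the reactant end of the path; a bond's progress is the share made of its change in Wiberg bond order between the path's two ends. 8.9 kcal/mol is the barrier, -18.6 kcal/mol the reaction energy. At the saddle point C3-O7 measures 2.14 Å (bond order 0.32) and C9-Se6 measures 2.53 Å (bond order 0.40).

At the saddle point the two forming and breaking bonds have come 40% of their way on the mean; its class, 96 steps computed alike, has a median of 45%, with eight of ten from 39% to 49%: this step lies at the lower edge of that span, within a point of its end. Up to a reaction energy of -10.2 kcal/mol, their median, these steps make up the more downhill half, with saddle points at a median of 43%; the other half at 47%: in this class the bonds have come less far at the saddle points of the more downhill steps; this step is of the more downhill half. From class to class: of the 154 classes computed alike, the third whose median reaction energies are the most downhill (-108.0 kcal/mol to -35.0 kcal/mol) has its classes' saddle points at a median of 26%, the middle third 39%, the third at the uphill end (-10.0 kcal/mol to +38.3 kcal/mol) 51%; this step's class, at -10.2 kcal/mol, is of the middle third; for related steps textbooks know this direction, the more downhill the earlier the saddle point, as the Hammond postulate. In this step's class the bonds have come within 6 points of the class's median in eight of ten or more of the steps: so much to allow for on a next step of the class; less far the more downhill that next step is. This step's barrier is better taken from ωB97M-V/def2-TZVP, which on the same geometries gives 16.7 kcal/mol. At ωB97M-V/def2-TZVP the median reaction energy for this step's class would be about -1 kcal/mol in place of -10.2 kcal/mol.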